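`C[C:8](=O)[O:7]/[C:1](C)=[CH:6]\[C:9](C)=[N:4]\CC#N`

N4-C8 has to be made and O7-C8 has to be broken in `C[C:8](=O)[O:7]/[C:1](C)=[CH:6]\[C:9](C)=[N:4]\CC#N>>C[C:8](=O)[N:4](CC#N)/[C:9](C)=[CH:6]\[C:1](C)=[O:7]`. The step drawn here, read from left to right, is a 1,5-shift of an acyl group from oxygen to nitrogen.

Note to self: read the left side as a chain, one atom at a time. C8 is the carbonyl carbon of an acetyl group. It carries a methyl group and a doubly bonded oxygen; that oxygen has no label and stands on no list of changes. The third neighbour of C8 is O7, and the left side is an enol ester. O7 links C8 to C1. C1 bears a methyl group and is doubly bonded to C6. C6 carries one hydrogen, and its two chain neighbours are C1 and C9. C9 bears a methyl group and is doubly bonded to N4, an imine nitrogen. N4 has two neighbours, C9 and the methylene carbon of a cyanomethyl group. So the chain of five atoms runs O7, C1, C6, C9, N4, with the acetyl group on the O7 end and the N4 end open to a third bond.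

Besides the two bonds named at the start, four bonds change order. C9-C6 rises to a double bond, and C1-O7 rises to a double bond. N4-C9 drops to a single bond, and C6-C1 drops to a single bond. The three methyl groups and the cyanomethyl group stand on the same atoms on both sides.

New on the right: N4 is an amide nitrogen with three neighbours, namely the acetyl group, the cyanomethyl group and C9, and O7 is a ketone oxygen on C1 with nothing else attached. Both sides are open chains, with no ring as drawn.

B3LYP-D3(BJ)/def2-SVP for energies, geometries and harmonic frequencies alike, an ideal gas at 298.15 K and 1 atm; in this class one molecule passes through the saddle point, and barriers count from the reactant at its lowest located minimum. A Gibbs free energy of activation adds to the electronic barrier the changes in zero-point energy, thermal enthalpy and, times minus the temperature, entropy. This reaction's barrier: 5.8 kcal/mol in electronic energy, 7.7 kcal/mol in free energy; the correction is +1.9 kcal/mol. The entropy term alone comes to +2.5 kcal/mol: a single molecule keeps its translation and nearly all its rotation on the way to the saddle point. Four in five of 96 counted reactions of the class show a correction from +1.2 kcal/mol to +2.5 kcal/mol, median +2.0 kcal/mol; here it lies inside that range. Adding 2.0 kcal/mol to the electronic barrier of each of these reactions gave the one in free energy to within 0.8 kcal/mol in at least four cases in five: the margin to keep. Here: 7.8 kcal/mol by the sum, 7.7 kcal/mol by the calculation: 0.1 kcal/mol apart, inside the margin.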